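`Br[C:3]([CH:8]=[CH2:2])=[CH2:5].CC(C)[CH:6]=[O:1]`

Bonds to make: the aldehyde carbon C6 and the aldehyde oxygen O1 each need a new bond to one end of the diene, and those ends are C2 and C5. Bonds to shift: C6-O1 drops to a single bond, C3-C8 rises to a double bond, and C2-C8 and C3-C5 each drop to a single bond. The molecules are `Br[C:3]([CH:8]=[CH2:2])=[CH2:5]` and `CC(C)[CH:6]=[O:1]`. Reading the diene: C2 and C5 are both methylene ends, C5 sits on C3, which carries the bromine, and C2 sits on C8, which carries a hydrogen. The aldehyde carbon C6 carries the isopropyl group.

The fork is the pairing of ends. On the two para paths C2-C6 and C5-O1 form, as in `Br[C:3]([CH:8]=[CH2:2])=[CH2:5].CC(C)[CH:6]=[O:1]>>CC(C)[C@@H:6]1[CH2:2][CH:8]=[C:3](Br)[CH2:5][O:1]1`. On the two meta paths C5-C6 and C2-O1 form, as in `Br[C:3]([CH:8]=[CH2:2])=[CH2:5].CC(C)[CH:6]=[O:1]>>CC(C)[C@H:6]1[CH2:5][C:3](Br)=[CH:8][CH2:2][O:1]1`. Each pairing comes in an endo and an exo shape, four paths in all, and on each of them the reacting atoms form a ring of six atoms at the transition state. Within a pairing, endo and exo share one list of bonds and differ in the shape of the transition state. Drawn products: endo para ends at `CC(C)[C@@H]1CC=C(Br)CO1`, exo para at `CC(C)[C@H]1CC=C(Br)CO1`, and both meta paths at `CC(C)[C@H]1CC(Br)=CCO1`. The para drawings are mirror images, but the hand drawn is arbitrary: each path gives both enantiomers of its product.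

A convention to keep straight: bond orders are Wiberg bond orders in the IAO basis, at B3LYP-D3(BJ)/def2-SVP. Open questions: how far have the two new bonds come at each transition state? How high is each barrier? What gap separates endo from exo on one pairing? What are the reaction energies?

Start with endo para: C2-C6 has made 46% of its change in bond order at the transition state of the endo para path, and C5-O1 has made 40% of its change in bond order. For this path the calculation also has a synchronicity of 0.93 at the transition state of the endo para path.

Exo meta next: C5-C6 has made 47% of its change in bond order at the transition state of the exo meta path, and C2-O1 has made 35% of its change in bond order. This one comes with a synchronicity of 0.85 at the transition state of the exo meta path.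

On to exo para: C2-C6 has made 46% of its change in bond order at the transition state of the exo para path, and C5-O1 has made 38% of its change in bond order. Here the saddle point has a synchronicity of 0.91 at the transition state of the exo para path.

Now endo meta: C5-C6 has made 47% of its change in bond order at the transition state of the endo meta path, and C2-O1 has made 38% of its change in bond order. The optimised structure has a synchronicity of 0.89 at the transition state of the endo meta path.

For position along the path, the transition state is central in all four paths.

Now the heights, where the fork gets its numbers. One convention to note down: energies are given in electronic energy at ωB97M-V/def2-TZVP//B3LYP-D3(BJ)/def2-SVP in the gas phase, unless something else is named, and a barrier is counted from the separated molecules. All four paths start from the same two molecules. Across the four, in rising order of the barrier in electronic energy above the separated molecules at ωB97M-V/def2-TZVP//B3LYP-D3(BJ)/def2-SVP in the gas phase: the endo meta path, 24.9 kcal/mol; the exo meta path, 26.6 kcal/mol, and the endo para path, 27.0 kcal/mol, about the same; the exo para path, 28.7 kcal/mol.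

On the meta pairing, endo against exo: the endo meta path is favoured over the exo meta path, of the paths computed, and the barrier in electronic energy above the separated molecules at ωB97M-V/def2-TZVP//B3LYP-D3(BJ)/def2-SVP in the gas phase of the exo meta path lies 1.7 kcal/mol above that of the endo meta path. Set against the para pairing, the barrier in electronic energy above the separated molecules at ωB97M-V/def2-TZVP//B3LYP-D3(BJ)/def2-SVP in the gas phase of the endo meta path lies 2.1 kcal/mol below that of the endo para path. For the exo shape of para, the barrier in electronic energy above the separated molecules at ωB97M-V/def2-TZVP//B3LYP-D3(BJ)/def2-SVP in the gas phase of the endo meta path lies 3.8 kcal/mol below that of the exo para path. The whole series spans a range of 3.8 kcal/mol between the lowest and the highest value of the barrier in electronic energy above the separated molecules at ωB97M-V/def2-TZVP//B3LYP-D3(BJ)/def2-SVP in the gas phase in the series.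

Now the reaction energies, the last open question. In rising order of the reaction energy in electronic energy between the separate, relaxed molecules of the two sides at ωB97M-V/def2-TZVP//B3LYP-D3(BJ)/def2-SVP in the gas phase: the endo meta path, -28.5 kcal/mol, and the exo meta path, -28.5 kcal/mol, and the endo para path, -28.1 kcal/mol, and the exo para path, -28.1 kcal/mol, about the same.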